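What sits on the atoms that have to react? In the azide `Fc1c(F)c(F)c([N:8]=[N+:6]=[N-:7])c(F)c1F`, N8 carries the pentafluorophenyl ring, N6 is the middle nitrogen and N7 is the bare terminal nitrogen. In the alkene `N#CC[CH:3]=[CH2:2]`, C3 carries the cyanomethyl group, and C2 is a methylene end with no substituent. The cyano group stands one carbon away from the double bond.

Which bonds have to be made? The two ends of the azide can meet the two ends of the alkene in two ways. One is drawn here: `Fc1c(F)c(F)c([N:8]=[N+:6]=[N-:7])c(F)c1F.N#CC[CH:3]=[CH2:2]>>N#CC[C@H:3]1[N:8](c2c(F)c(F)c(F)c(F)c2F)[N:6]=[N:7][CH2:2]1`. In it N8-C3 forms and N7-C2 forms, and it goes by the name of the substituted carbon at substituted nitrogen path. The other is drawn here: `Fc1c(F)c(F)c([N:8]=[N+:6]=[N-:7])c(F)c1F.N#CC[CH:3]=[CH2:2]>>N#CC[C@H:3]1[N:7]=[N:6][N:8](c2c(F)c(F)c(F)c(F)c2F)[CH2:2]1`. In it N8-C2 forms and N7-C3 forms, and it goes by the name of the substituted carbon at terminal nitrogen path. Either way a ring of five atoms closes, and C3-C2 and N8-N6 each drop to a single bond.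

What could be said of the two before any calculation? The forecaster reasoned that the pentafluorophenyl ring would pull electron density out of the azide. The forecaster thought that N7 should prefer C2 on electronic grounds, and that this would point to the first path. The forecaster argued that C3 with its cyanomethyl group would sit badly beside N8 with its aryl ring. It reasoned that the alkene would be only weakly polarised because the cyano group would withdraw inductively without conjugating. The forecaster judged that the second argument would outweigh the first. The forecaster expected that the substituted carbon at terminal nitrogen path would have the lower barrier. It guessed a figure for the gap as well.

Before any energy can be trusted, its terms have to be fixed: the level is ωB97M-V/def2-TZVP//B3LYP-D3(BJ)/def2-SVP in the gas phase, the energies are given in electronic energy and a barrier is counted from the separated molecules, unless something else is named. The blind forecast that the substituted carbon at terminal nitrogen path would have the lower barrier holds: the barrier in electronic energy above the separated molecules at ωB97M-V/def2-TZVP//B3LYP-D3(BJ)/def2-SVP in the gas phase on the substituted carbon at substituted nitrogen path, 17.0 kcal/mol, is higher than that on the substituted carbon at terminal nitrogen path, 15.9 kcal/mol. For the size of the gap, the blind forecast of 1.5 kcal/mol for the gap by which the substituted carbon at terminal nitrogen path would lie below the other, both barriers taken in electronic energy above the separated molecules at ωB97M-V/def2-TZVP//B3LYP-D3(BJ)/def2-SVP in the gas phase, came out 0.4 kcal/mol too large, which counts as a hit.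

Two barriers are still only two heights. What do the structures at the top look like? At each transition state the reacting atoms form a ring of five atoms, and the forming bonds are the place to start. N8-C3 at the transition state of the substituted carbon at substituted nitrogen path, 2.17 Å, is longer than N7-C2, 2.07 Å. Now the same question for the other route: N8-C2 at the transition state of the substituted carbon at terminal nitrogen path, 2.12 Å, and N7-C3, 2.13 Å, are about the same.

With both geometries in view, what can be stated of the two routes in energy? The substituted carbon at terminal nitrogen path is favoured over the substituted carbon at substituted nitrogen path, of the paths computed. The barrier in electronic energy above the separated molecules at ωB97M-V/def2-TZVP//B3LYP-D3(BJ)/def2-SVP in the gas phase of the substituted carbon at terminal nitrogen path lies 1.1 kcal/mol below that of the substituted carbon at substituted nitrogen path.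

What separates the two saddle points? Lengths leave that question open, and the next measure needs a definition: by bond order is meant the Wiberg bond order in the IAO basis, at B3LYP-D3(BJ)/def2-SVP. How far have the forming bonds come? The mean share of their change in bond order that the two forming bonds have made at the transition state of the substituted carbon at substituted nitrogen path, 36%, and that at the transition state of the substituted carbon at terminal nitrogen path, 36%, are about the same. And how evenly do they share that progress? The synchronicity at the transition state of the substituted carbon at substituted nitrogen path, 0.88, is smaller than that at the transition state of the substituted carbon at terminal nitrogen path, 0.97. Where on the path do these structures stand? Here, the transition state is early in both paths.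

Two checks remain for a reader who trusts nothing untested. Do the two rings end at the same energy? The reaction energy in electronic energy between the separate, relaxed molecules of the two sides at ωB97M-V/def2-TZVP//B3LYP-D3(BJ)/def2-SVP in the gas phase on the substituted carbon at terminal nitrogen path, -30.4 kcal/mol, is higher than that on the substituted carbon at substituted nitrogen path, -31.7 kcal/mol. And what do the barriers look like at the level that supplied the geometries? The barrier in electronic energy above the separated molecules at B3LYP-D3(BJ)/def2-SVP in the gas phase on the substituted carbon at substituted nitrogen path, 10.4 kcal/mol, and that on the substituted carbon at terminal nitrogen path, 9.8 kcal/mol, are about the same.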